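Bonds to make and break in `C[CH2:6][CH2:7]N.O=[C:9]=[NH:3]>>C/[CH:6]=[CH:7]\N.O=[CH:9][NH2:3]`: C9-H7 and N3-H6 form, C7-H7 and C6-H6 break. The bonds that change in this step: a carbon-hydrogen bond forms, a hydrogen-nitrogen bond forms, two carbon-hydrogen bonds break, a carbon-carbon single bond becomes a double bond and a carbon-nitrogen double bond becomes a single bond; the members of its class, steps that start from two molecules, drawn from a public data set and recomputed here, share this pattern. Of a structure only the changing bonds, and which of them have an atom in common, decide on membership; 9 non-hydrogen atoms is the largest member's size.

The amine is propylamine, a chain of three carbons with an amino group on an end carbon. That end carbon is C7, bearing the amino group, C6 and two hydrogens, one of them H7. C6 is the middle carbon of the chain, bearing C7, a methyl group and two hydrogens, one of them H6. The partner is isocyanic acid, where C9 is double-bonded to N3 on one side and to an oxygen on the other, and N3 bears one hydrogen. C9 takes H7 from C7, and N3 takes H6 from C6. At the saddle point the reacting atoms form a ring of six atoms: C6, C7, H7, C9, N3 and H6. In the alkene product, C7-C6 rises to a double bond, with the amino group on C7 and the methyl group on C6 drawn on the same side of it, and each of these carbons bears one hydrogen. In formamide, N3-C9 drops to a single bond, C9 now bears the former H7, and N3 now bears the former H6 beside its original hydrogen.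

The two barriers told here count from the separated molecules; in this class two molecules meet at the saddle point; all at B3LYP-D3(BJ)/def2-SVP in the gas phase, the geometries and harmonic frequencies too. A barrier with zero-point energy is the electronic barrier plus the change in the energy that vibrations retain at absolute zero. This step's barrier: 43.2 kcal/mol in electronic energy, 42.0 kcal/mol with zero-point energy; the correction is -1.2 kcal/mol. 43 of this class's steps give a median correction of -3.1 kcal/mol; their middle four fifths span -3.8 kcal/mol to -2.5 kcal/mol; the step told here lies over that range. On a further step of the class take 3.1 kcal/mol off the electronic barrier and keep a margin of 0.7 kcal/mol: that held in at least four of five counted steps. Here: 43.2 kcal/mol less 3.1 kcal/mol leaves 40.1 kcal/mol, against 42.0 kcal/mol computed: 1.9 kcal/mol apart, outside the margin. With the geometries unchanged, a better level, ωB97M-V/def2-TZVP, gives this step an electronic barrier of 53.3 kcal/mol.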